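`CC(=O)O/[CH:7]=[CH:1]/[CH:3]=[CH2:6].O=C1OC[CH:5]=[CH:8]1`

Notes to self, cycloaddition of the acetoxy diene with the unsaturated lactone. The atoms that matter are C7, C1, C3, C6 on the diene `C=C/C=C/OC(C)=O` and C5, C8 on the lactone `O=C1C=CCO1`; at the saddle point these reacting atoms form a ring of six, and the arrangement is endo. With labels the whole thing is `CC(=O)O/[CH:7]=[CH:1]/[CH:3]=[CH2:6].O=C1OC[CH:5]=[CH:8]1>>CC(=O)O[C@H:7]1[CH:1]=[CH:3][CH2:6][C@H:5]2COC(=O)[C@@H:8]12`.

Reading the drawing: C6 is the methylene end of the diene and C7 is the end that carries the acetate oxygen. C8 sits next to the lactone carbonyl, and C5 sits next to the ring methylene group. C6-C5 forms and C7-C8 forms. C6-C3 drops to a single bond, C1-C7 drops to a single bond, and C5-C8 drops to a single bond. C3-C1 rises to a double bond. The product `CC(=O)O[C@H:7]1[CH:1]=[CH:3][CH2:6][C@H:5]2COC(=O)[C@H:8]21` is a cyclohexene fused to the lactone along C5-C8.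

The saddle point and the minima on both sides were optimised at B3LYP-D3(BJ)/def2-SVP in the gas phase. Every other level below is a single point on those structures.

What is open: how high is the barrier at the geometry's own level, what do the two other levels make of the same stationary points, and by how much does each one differ?

Convention before any energy: barriers are counted from the separated molecules; unless something else is named they are given in electronic energy, in the gas phase, at B3LYP-D3(BJ)/def2-SVP. For the geometry's own level the calculation gives a 7.4 kcal/mol barrier in electronic energy above the separated molecules at B3LYP-D3(BJ)/def2-SVP in the gas phase. Across the step it finds a -41.5 kcal/mol reaction energy in electronic energy between the separate, relaxed molecules of the two sides at B3LYP-D3(BJ)/def2-SVP in the gas phase.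

Next functional in the list. The single points yield a 5.9 kcal/mol barrier in electronic energy above the separated molecules at PBE0-D3(BJ)/def2-SVP//B3LYP-D3(BJ)/def2-SVP in the gas phase. As a shift, going from B3LYP-D3(BJ)/def2-SVP to PBE0-D3(BJ)/def2-SVP//B3LYP-D3(BJ)/def2-SVP, in electronic energy in the gas phase, lowers the barrier, counted from the separated molecules, by 1.5 kcal/mol. The energy of the step comes out as a -50.5 kcal/mol reaction energy in electronic energy between the separate, relaxed molecules of the two sides at PBE0-D3(BJ)/def2-SVP//B3LYP-D3(BJ)/def2-SVP in the gas phase.

Then the range-separated one. Here I get an 11.4 kcal/mol barrier in electronic energy above the separated molecules at ωB97X-D/def2-SVP//B3LYP-D3(BJ)/def2-SVP in the gas phase. For the step itself the value is a -49.0 kcal/mol reaction energy in electronic energy between the separate, relaxed molecules of the two sides at ωB97X-D/def2-SVP//B3LYP-D3(BJ)/def2-SVP in the gas phase. Against the geometry's own level, going from B3LYP-D3(BJ)/def2-SVP to ωB97X-D/def2-SVP//B3LYP-D3(BJ)/def2-SVP, in electronic energy in the gas phase, raises the barrier, counted from the separated molecules, by 4.0 kcal/mol. Outside that comparison, ωB97M-V/def2-TZVP, which benchmarks usually find more accurate, gives this step a barrier of 15.3 kcal/mol and a reaction energy of -41.8 kcal/mol on the same geometries.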